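Here are the bonds you have to find, so read them off the drawing with me: `C/[N:2]=[N+:4](\C)[N-:7]C.C[Se][CH:8]=[CH2:5]>>C[Se][C@H:8]1[N:7](C)[N:4](C)[N:2](C)[CH2:5]1`. N2-C5 is a new bond, and N7-C8 is a new bond. Nothing breaks outright, yet N2-N4 drops to a single bond and C5-C8 drops to a single bond. Now look at the chain N2, N4, N7. Each of these nitrogens carries a methyl group, N4 has a formal plus and N7 a formal minus, and in the product both formal charges are gone. C8 carries the methylseleno group, and C5 is the methylene end. Trace the new bonds around and you close a ring of five atoms: C8, N7, N4, N2 and C5.

The step drawn here, read from left to right, is a 1,3-dipolar cycloaddition of an azimine to an alkene.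

The saddle point on this path is the exo one. How high does it stand? And when you quote that height, which number do you mean, when one saddle point can be described by several kinds of energy? Let us climb through them in turn.

What follows is electronic energy at ωB97M-V/def2-TZVP on geometries from B3LYP-D3(BJ)/def2-SVP in the gas phase wherever nothing else is named, with each barrier counted from the separated molecules. Start with the bare number: the calculation gives this step a barrier of 24.4 kcal/mol in electronic energy above the separated molecules at ωB97M-V/def2-TZVP//B3LYP-D3(BJ)/def2-SVP in the gas phase.

Zero-point energy is the next rung, and there the step carries a barrier of 25.3 kcal/mol in electronic energy with zero-point energy above the separated molecules at ωB97M-V/def2-TZVP//B3LYP-D3(BJ)/def2-SVP in the gas phase. What happens to the shift on its own? Going from electronic energy to electronic energy with zero-point energy at B3LYP-D3(BJ)/def2-SVP in the gas phase moves the barrier, counted from the separated molecules, by 0.9 kcal/mol, which counts as about the same.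

And enthalpy? Here you read a barrier of 24.9 kcal/mol in enthalpy above the separated molecules at ωB97M-V/def2-TZVP//B3LYP-D3(BJ)/def2-SVP in the gas phase. Look at the shift once more: going from electronic energy to enthalpy at B3LYP-D3(BJ)/def2-SVP in the gas phase moves the barrier, counted from the separated molecules, by 0.5 kcal/mol, which counts as about the same.

Now for the quantity that enters the rate of a step. The free energy of activation is the difference in Gibbs free energy between the saddle point and its starting point.

With the harmonic treatment, the calculation arrives at a barrier of 38.3 kcal/mol in free energy (harmonic, 1 atm) above the separated molecules at ωB97M-V/def2-TZVP//B3LYP-D3(BJ)/def2-SVP in the gas phase. Put as a shift, going from electronic energy to free energy (harmonic, 1 atm) at B3LYP-D3(BJ)/def2-SVP in the gas phase raises the barrier, counted from the separated molecules, by 13.9 kcal/mol.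

What do the low modes do? Treated the Grimme way, they give a barrier of 38.8 kcal/mol in free energy (low modes after Grimme, 1 atm) above the separated molecules at ωB97M-V/def2-TZVP//B3LYP-D3(BJ)/def2-SVP in the gas phase.

The last rung is the standard state. The harmonic treatment now stands at a barrier of 36.4 kcal/mol in free energy (harmonic, 1 M) above the separated molecules at ωB97M-V/def2-TZVP//B3LYP-D3(BJ)/def2-SVP in the gas phase. The Grimme treatment comes out at a barrier of 36.9 kcal/mol in free energy (low modes after Grimme, 1 M) above the separated molecules at ωB97M-V/def2-TZVP//B3LYP-D3(BJ)/def2-SVP in the gas phase.

Where does the step lead? The geometry level gives a -29.0 kcal/mol reaction energy in electronic energy between the minima at the two ends of the path at B3LYP-D3(BJ)/def2-SVP in the gas phase. The path ends with a -34.5 kcal/mol reaction energy in electronic energy between the minima at the two ends of the path at ωB97M-V/def2-TZVP//B3LYP-D3(BJ)/def2-SVP in the gas phase.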